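I look at the drawing before anything else: `CC[c:1]1o[cH:9][cH:4][cH:7]1.COC(=O)OC[CH:3]=[O:8]>>CC[C@:1]12O[C@H:9]([CH:4]=[CH:7]1)[O:8][C@@H:3]2COC(=O)OC`. An ethyl group sits on C1 of the five-membered ring, right beside the ring oxygen. C9 stands on the other side of that oxygen and carries only a hydrogen. C7 and C4 lie between C1 and C9 on the carbon side of the ring. In the other partner, C3 is an aldehyde carbon: it holds O8 and a hydrogen, and next to it stands a methylene that bears the methyl carbonate group. Two bonds form, C1-C3 and C9-O8. C7-C4 rises to a double bond. C1-C7 and C4-C9 each drop to a single bond, and C3-O8 drops to a single bond too. The step drawn here, read from left to right, is a hetero-Diels-Alder reaction of a diene with a heterodienophile.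

So the structures give me the bonds. What they leave open is a height. How high is the barrier? How does that number move with the kind of energy, with the level and with the medium? Energies are given in electronic energy at ωB97M-V/def2-TZVP//B3LYP-D3(BJ)/def2-SVP in the gas phase and a barrier is counted from the separated molecules, unless something else is named. I start from the bare electronic energy: the calculation gives a barrier of 20.7 kcal/mol at ωB97M-V/def2-TZVP//B3LYP-D3(BJ)/def2-SVP in the gas phase, in electronic energy, above the separated molecules.

Now I add terms, one at a time. Zero-point energy is the first addition, and it brings me to a barrier of 22.6 kcal/mol at ωB97M-V/def2-TZVP//B3LYP-D3(BJ)/def2-SVP in the gas phase, in electronic energy with zero-point energy, above the separated molecules. Next comes a barrier of 21.8 kcal/mol at ωB97M-V/def2-TZVP//B3LYP-D3(BJ)/def2-SVP in the gas phase, in enthalpy, above the separated molecules. Free energy is the next move, and I write down a barrier of 36.2 kcal/mol at ωB97M-V/def2-TZVP//B3LYP-D3(BJ)/def2-SVP in the gas phase, in free energy (harmonic, 1 atm), above the separated molecules. Then I change the treatment of the low modes, which leaves me with a barrier of 37.0 kcal/mol at ωB97M-V/def2-TZVP//B3LYP-D3(BJ)/def2-SVP in the gas phase, in free energy (low modes after Grimme, 1 atm), above the separated molecules. A standard state for dissolved molecules is the fixed concentration to which the free energy of each species is referred. Switching to that reference, I have a barrier of 34.3 kcal/mol at ωB97M-V/def2-TZVP//B3LYP-D3(BJ)/def2-SVP in the gas phase, in free energy (harmonic, 1 M), above the separated molecules and a barrier of 35.1 kcal/mol at ωB97M-V/def2-TZVP//B3LYP-D3(BJ)/def2-SVP in the gas phase, in free energy (low modes after Grimme, 1 M), above the separated molecules.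

Now I hold the geometries and change the level. The barrier in electronic energy above the separated molecules in the gas phase, always with the saddle point and the minima on both sides as optimised at B3LYP-D3(BJ)/def2-SVP, comes to 18.8 kcal/mol at B3LYP-D3(BJ)/def2-SVP, 26.4 kcal/mol at B3LYP/6-31G(d), 22.1 kcal/mol at M06-2X/def2-TZVP and 20.7 kcal/mol at ωB97M-V/def2-TZVP. I write the two shifts down one by one. From B3LYP-D3(BJ)/def2-SVP to B3LYP/6-31G(d)//B3LYP-D3(BJ)/def2-SVP the barrier, counted from the separated molecules, rises by 7.6 kcal/mol; both barriers are in electronic energy in the gas phase. From B3LYP-D3(BJ)/def2-SVP to M06-2X/def2-TZVP//B3LYP-D3(BJ)/def2-SVP the barrier, counted from the separated molecules, rises by 3.3 kcal/mol; both barriers are in electronic energy in the gas phase.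

Last comes the medium. The barrier, counted from the separated molecules, rises by 1.6 kcal/mol on the way from the gas phase into a conductor-like polarizable continuum model of acetonitrile, at B3LYP-D3(BJ)/def2-SVP, in electronic energy. The barrier, counted from the separated molecules, rises by 2.1 kcal/mol on the way from the gas phase into the SMD (solvation model based on density) continuum model of acetonitrile, at B3LYP-D3(BJ)/def2-SVP, in electronic energy. I turn to the other solvent. The barrier, counted from the separated molecules, moves by 0.8 kcal/mol on the way from the gas phase into a conductor-like polarizable continuum model of toluene, at B3LYP-D3(BJ)/def2-SVP, in electronic energy: the two values count as about the same. The barrier, counted from the separated molecules, rises by 1.5 kcal/mol on the way from the gas phase into the SMD (solvation model based on density) continuum model of toluene, at B3LYP-D3(BJ)/def2-SVP, in electronic energy.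

Where does the step lead? The path has a 9.5 kcal/mol reaction energy at B3LYP-D3(BJ)/def2-SVP in the gas phase, in electronic energy, between the minima at the two ends of the path. The path shows a 3.7 kcal/mol reaction energy at ωB97M-V/def2-TZVP//B3LYP-D3(BJ)/def2-SVP in the gas phase, in electronic energy, between the minima at the two ends of the path.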